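`CC[C:5](C(=[OH+])/[CH:9]=[CH:1]/C)=[CH2:8]`

Take nothing on trust; begin with what the drawing itself can prove. C5 carries an ethyl group and a double bond to C8, a terminal methylene carbon with two hydrogens and no other substituent. C5 is also joined to the carbon of a protonated carbonyl group, and the positive charge is drawn on that oxygen. The same carbonyl carbon holds C9 on its other side. C9 bears one hydrogen and a double bond to C1, and C1 carries a methyl group and one hydrogen. Read as a chain, the atoms run C8, C5, carbonyl carbon, C9, C1, and the two outer atoms of that chain are the ones to watch. The step as drawn is `CC[C:5](C(=[OH+])/[CH:9]=[CH:1]/C)=[CH2:8]>>CC[C+:5]1C(O)=[CH:9][C@H:1](C)[CH2:8]1`.

The step drawn here, read from left to right, is a Nazarov cyclisation.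

The right-hand side deserves the same suspicion. One bond is drawn as new: C8-C1. The product as drawn holds a five-membered ring of carbon atoms. C8-C5 drops to a single bond. C9-C1 drops to a single bond. The former carbonyl carbon now carries a hydroxy group and a double bond to C9. The positive charge is drawn on C5, which keeps its ethyl group, and C1 is now a stereocentre that keeps its methyl group.

The drawing can take us no further, and the terms of the calculation need pinning down. To begin with, by bond order is meant the Wiberg bond order in the IAO basis, by charge the IAO charge. Likewise, energies are given in electronic energy at B3LYP-D3(BJ)/def2-SVP in the gas phase, unless something else is named, and a barrier is counted from the minimum at the reactant end of the path.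

How far apart do C8 and C1 stand at a point on the climb, and at what energy? 25% into the stretch of the path in which the bonds change, the electronic energy at B3LYP-D3(BJ)/def2-SVP in the gas phase stands at 11.2 kcal/mol above the minimum at the reactant end of the path; C8-C1 is 2.50 Å long (bond order 0.15).

Where, then, does the transition state lie? The transition state lies at 55% of the stretch of the path in which the bonds change.

And how high does it stand? The saddle point carries a 15.7 kcal/mol barrier in electronic energy above the minimum at the reactant end of the path at B3LYP-D3(BJ)/def2-SVP in the gas phase. Beside it stands a 15.6 kcal/mol barrier in electronic energy above the minimum at the reactant end of the path at ωB97M-V/def2-TZVP//B3LYP-D3(BJ)/def2-SVP in the gas phase.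

How much of the bond change has happened at that saddle point? Judged by how far the bond change has come at the transition state, 41% (under 40% early, over 60% late), the transition state is central; the per cent of the stretch says where it lies on the way, which is another measure. The path has a single stage.

At what point of the stretch has C8-C1 come midway in its change? C8-C1 is half changed at 60% of the stretch of the path in which the bonds change.

Is C8-C1 a real bond further on, and what is the energy there? 75% into the stretch of the path in which the bonds change, the electronic energy at B3LYP-D3(BJ)/def2-SVP in the gas phase stands at 10.1 kcal/mol above the minimum at the reactant end of the path; C8-C1 is 1.84 Å long (bond order 0.74). At 75% of that stretch the path is not yet at its end: the energy there lies 16.7 kcal/mol above the minimum at the product end of the path. For the step as a whole, the calculation gives a reaction energy of -6.6 kcal/mol in electronic energy between the minima at the two ends of the path at B3LYP-D3(BJ)/def2-SVP in the gas phase.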